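The bonds to make and break, by atom label, can be read from this scheme: `C[C:3]#[N+:4][S-:2].COC(=O)[C:9](SC)=[CH2:6]>>COC(=O)[C@@:9]1(SC)[C:3](C)=[N:4][S:2][CH2:6]1`. The step drawn here, read from left to right, is a 1,3-dipolar cycloaddition of a nitrile sulfide to an alkene.

The two bonds to make are C3-C9 and S2-C6. No bond breaks outright: nothing leaves, and every atom of both molecules ends up in the product. What gives way is multiple bonding. C3-N4, a triple bond as drawn, drops to a double bond, and C9-C6, the alkene double bond, drops to a single bond.

One partner, `C[C:3]#[N+:4][S-:2]`, is a short chain of four heavy atoms: a methyl group on C3, C3 triple-bonded to N4, and N4 singly bonded to S2. It is drawn with a positive charge on N4 and a negative charge on S2.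

The other partner, `[CH2:6]=[C:9](SC)C(=O)OC`, is an alkene with two unlike ends. C6 is a bare methylene end, carrying two hydrogens and nothing else. C9 carries no hydrogen; it bears a methylthio group through its sulfur and a methyl ester group through the carbonyl carbon.

The drawing pairs the ends one way: carbon C3 meets the substituted C9, and sulfur S2 meets the methylene C6.

The product, `COC(=O)[C@:9]1(SC)[CH2:6][S:2][N:4]=[C:3]1C`, is neutral and holds a new five-membered ring of C9, C3, N4, S2 and C6. C9 is now a stereocentre with four non-hydrogen substituents, the ester and the methylthio group among them. C3 keeps its methyl group, and S2 now has single bonds to N4 and C6.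

On geometries from B3LYP-D3(BJ)/def2-SVP throughout: electronic energies in the gas phase, with barriers from the complex of the two partners. The two molecules first bind to a complex that lies 9.2 kcal/mol below them at M06-2X/def2-TZVP; from the separated molecules the saddle point stands at 3.7 kcal/mol: the barriers here count from the complex, where the climb starts. From M06-2X/def2-TZVP to ωB97M-V/def2-TZVP this step's barrier goes from 12.9 kcal/mol to 11.5 kcal/mol: by -1.4 kcal/mol. In its class, 667 steps computed alike, the same change comes to -0.9 kcal/mol in the median and to between -1.5 kcal/mol and -0.3 kcal/mol in eight of ten: this step lies inside that span. A next step of this class computed alike: its barrier at M06-2X/def2-TZVP plus the class's median, give or take 0.6 kcal/mol, is what to expect at ωB97M-V/def2-TZVP: it held in eight of ten or more of these steps. This step's own sum, 12.0 kcal/mol, misses its barrier at ωB97M-V/def2-TZVP by 0.5 kcal/mol: within the allowance; without the median added the miss is 1.4 kcal/mol; this step is itself among the 667 steps counted.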